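`CCC/[CH:1]=[S+:4]/[O-:3].CC(=O)[C:9]#[CH:2]`

A propyl chain and one hydrogen sit on C1, and an acetyl group sits on C9, in the step drawn as `CCC/[CH:1]=[S+:4]/[O-:3].CC(=O)[C:9]#[CH:2]>>CCC[C@H:1]1[S:4][O:3][C:9](C(C)=O)=[CH:2]1`. C2 is the bare end of the triple bond, with its hydrogen. S4 carries the formal positive charge and O3 the formal negative one. The step drawn here, read from left to right, is a 1,3-dipolar cycloaddition of a sulfine (a thiocarbonyl oxide) to an alkyne. Two new bonds are needed, C1-C2 and O3-C9, and they close a ring of five atoms through S4. C1-S4 drops to a single bond and C2-C9 drops to a double bond.

From these structures the forecaster reasoned that the acetyl group should pull density out of the triple bond and make C2 the electrophilic end. It expected the sulfine carbon C1 to act as a decent nucleophile toward C2, and that pairing should pull the barrier down. The forecaster also expected a cost in the barrier because O3 would have to bond to the carbon bearing the acyl group and the sulfur-oxygen dipole would have to bend. For the overall energy the forecaster reasoned that two pi bonds traded for two sigma bonds should pay off well. It expected the weak sulfur-oxygen single bond in the ring and the sulfine's lost stabilisation to count against that. The forecaster concluded that the step should still run clearly downhill.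

Now the height of the climb. What follows is electronic energy at ωB97M-V/def2-TZVP on geometries from B3LYP-D3(BJ)/def2-SVP in the gas phase wherever nothing else is named, with each barrier counted from the separated molecules. The calculation arrives at a barrier of 17.2 kcal/mol in electronic energy above the separated molecules at ωB97M-V/def2-TZVP//B3LYP-D3(BJ)/def2-SVP in the gas phase. The blind forecast of 16.0 kcal/mol for the barrier in electronic energy above the separated molecules at ωB97M-V/def2-TZVP//B3LYP-D3(BJ)/def2-SVP in the gas phase lies 1.2 kcal/mol under the calculated value and counts as a hit.

That bare figure is the starting point for the other kinds of energy. The same saddle point, with zero-point energy included, comes out at a barrier of 18.1 kcal/mol in electronic energy with zero-point energy above the separated molecules at ωB97M-V/def2-TZVP//B3LYP-D3(BJ)/def2-SVP in the gas phase. The enthalpy of activation is the heat that has to go in, at constant pressure, to carry the separated molecules up to the transition state. Here that route leads to a barrier of 17.7 kcal/mol in enthalpy above the separated molecules at ωB97M-V/def2-TZVP//B3LYP-D3(BJ)/def2-SVP in the gas phase. Moving on to free energy brings a barrier of 30.7 kcal/mol in free energy (harmonic, 1 atm) above the separated molecules at ωB97M-V/def2-TZVP//B3LYP-D3(BJ)/def2-SVP in the gas phase. A different treatment of the low modes brings a barrier of 31.5 kcal/mol in free energy (low modes after Grimme, 1 atm) above the separated molecules at ωB97M-V/def2-TZVP//B3LYP-D3(BJ)/def2-SVP in the gas phase. Changing the standard state brings a barrier of 28.8 kcal/mol in free energy (harmonic, 1 M) above the separated molecules at ωB97M-V/def2-TZVP//B3LYP-D3(BJ)/def2-SVP in the gas phase. The last combination of these two choices comes to a barrier of 29.7 kcal/mol in free energy (low modes after Grimme, 1 M) above the separated molecules at ωB97M-V/def2-TZVP//B3LYP-D3(BJ)/def2-SVP in the gas phase.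

Now the geometries stay put and the method changes. The barrier in electronic energy above the separated molecules in the gas phase, always with the saddle point and the minima on both sides as optimised at B3LYP-D3(BJ)/def2-SVP, comes to 5.9 kcal/mol at B3LYP-D3(BJ)/def2-SVP, 13.5 kcal/mol at B3LYP-D3(BJ)/def2-TZVP, 10.1 kcal/mol at M06-2X/6-31G(d) and 17.2 kcal/mol at ωB97M-V/def2-TZVP. Taken one at a time, in electronic energy in the gas phase, the change from B3LYP-D3(BJ)/def2-SVP to B3LYP-D3(BJ)/def2-TZVP//B3LYP-D3(BJ)/def2-SVP raises the barrier, counted from the separated molecules, by 7.6 kcal/mol. Likewise, in electronic energy in the gas phase, the change from B3LYP-D3(BJ)/def2-SVP to M06-2X/6-31G(d)//B3LYP-D3(BJ)/def2-SVP raises the barrier, counted from the separated molecules, by 4.2 kcal/mol.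

Solvent comes in last, as a continuum. Going from the gas phase to a conductor-like polarizable continuum model of acetonitrile at B3LYP-D3(BJ)/def2-SVP, in electronic energy, raises the barrier, counted from the separated molecules, by 1.9 kcal/mol. With the second model, going from the gas phase to the SMD (solvation model based on density) continuum model of acetonitrile at B3LYP-D3(BJ)/def2-SVP, in electronic energy, raises the barrier, counted from the separated molecules, by 1.3 kcal/mol. Turning to the other medium, going from the gas phase to a conductor-like polarizable continuum model of toluene at B3LYP-D3(BJ)/def2-SVP, in electronic energy, raises the barrier, counted from the separated molecules, by 1.1 kcal/mol, and going from the gas phase to the SMD (solvation model based on density) continuum model of toluene at B3LYP-D3(BJ)/def2-SVP, in electronic energy, raises the barrier, counted from the separated molecules, by 1.1 kcal/mol.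

Then comes the far side of the barrier. The path ends with a reaction energy in electronic energy between the minima at the two ends of the path at ωB97M-V/def2-TZVP//B3LYP-D3(BJ)/def2-SVP in the gas phase that comes to -48.8 kcal/mol. It also shows a reaction energy in electronic energy between the minima at the two ends of the path at B3LYP-D3(BJ)/def2-SVP in the gas phase that comes to -59.7 kcal/mol. The two sides have a reaction energy in electronic energy between the separate, relaxed molecules of the two sides at ωB97M-V/def2-TZVP//B3LYP-D3(BJ)/def2-SVP in the gas phase that comes to -56.2 kcal/mol. The blind forecast of -40.0 kcal/mol for the reaction energy in electronic energy between the separate, relaxed molecules of the two sides at ωB97M-V/def2-TZVP//B3LYP-D3(BJ)/def2-SVP in the gas phase lies 16.2 kcal/mol over the calculated value.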